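In `COC[C:9]1=[CH:6][CH:4]=[CH:5][C@H:1]1[B:8](OC)OC` a five-membered carbon ring carries a dimethoxyboryl group on C1, its one saturated ring carbon, and a methoxymethyl group on C9, which is bonded to C1 and double-bonded to C6. The second double bond joins C4 and C5, and C5 is the other ring neighbour of C1. In `CO[B:8](OC)[C@H:1]1[CH:5]=[CH:4][CH:6]=[C:9]1c1ccncc1` the ring and the boron group stand in the same places, and a 4-pyridyl group takes the position on C9. The methoxymethyl member reacts as drawn in `COC[C:9]1=[CH:6][CH:4]=[CH:5][C@H:1]1[B:8](OC)OC>>COC[C:9]1=[CH:1][C@H:5]([B:8](OC)OC)[CH:4]=[CH:6]1`, and the 4-pyridyl member is drawn alike. B8-C5 forms and B8-C1 breaks, a shift of boron to the neighbouring ring carbon. In the drawn structures C1-C9 and C4-C6 rise to double bonds, while C5-C4 and C6-C9 drop to single bonds. The varied group stands on neither of the two carbons that boron leaves or reaches. It sits on C9, next to C1, and C1 stands between it and C5.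

From these structures the forecaster pictured boron bridging C1 and C5 in the transition state. The forecaster reasoned that the ring would carry negative charge there, spread over all five ring atoms including C9. It reasoned that the 4-pyridyl group would draw this charge into its own ring and onto its nitrogen. The ground states were expected to feel the group to a similar degree, so the forecaster reasoned that the transition state would be stabilized selectively. The forecaster judged the methoxymethyl group to be a spectator because it could not delocalize charge. The forecaster expected the 4-pyridyl member to have the lower barrier, and it guessed the size of the gap.

Energies are given in electronic energy at ωB97M-V/def2-TZVP//B3LYP-D3(BJ)/def2-SVP in the gas phase, unless something else is named, and a barrier is counted from the reactant at its lowest located minimum. The blind forecast that the 4-pyridyl member would have the lower barrier holds: the barrier in electronic energy above the reactant at its lowest located minimum at ωB97M-V/def2-TZVP//B3LYP-D3(BJ)/def2-SVP in the gas phase for the 4-pyridyl member, 14.4 kcal/mol, is lower than that for the methoxymethyl member, 16.9 kcal/mol. On the size of the gap, the blind forecast of 2.0 kcal/mol for the gap by which the 4-pyridyl member would lie below the other, both barriers taken in electronic energy above the reactant at its lowest located minimum at ωB97M-V/def2-TZVP//B3LYP-D3(BJ)/def2-SVP in the gas phase, came out 0.5 kcal/mol too small, which counts as a hit. In the calculation, the barrier in electronic energy above the reactant at its lowest located minimum at ωB97M-V/def2-TZVP//B3LYP-D3(BJ)/def2-SVP in the gas phase of the methoxymethyl member lies 2.5 kcal/mol above that of the 4-pyridyl member.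

The transition states come next. The bond orders are of Wiberg's kind, in the IAO basis, at B3LYP-D3(BJ)/def2-SVP. How far has B8-C1, the bond on the carbon beside the varied group, changed at each transition state, how far has B8-C5 come, and how evenly do the two move? The two members are about the same in the mean share of their change in bond order that the two forming and breaking bonds have made, the share of its change in bond order that B8-C5 has made, the share of its change in bond order that B8-C1 has made and the synchronicity, all at the transition state. On the position along the path, the transition state is central in both members. At the end of the step, the reaction energy in electronic energy between the separate, relaxed molecules of the two sides at ωB97M-V/def2-TZVP//B3LYP-D3(BJ)/def2-SVP in the gas phase for the 4-pyridyl member, 2.4 kcal/mol, and that for the methoxymethyl member, 3.0 kcal/mol, are about the same. Finally the two barriers come back, and the barrier in electronic energy above the reactant at its lowest located minimum at B3LYP-D3(BJ)/def2-SVP in the gas phase for the 4-pyridyl member, 14.8 kcal/mol, is lower than that for the methoxymethyl member, 17.8 kcal/mol.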